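At the reactant end of the path stand two partners, and the drawing is the one thing to trust so far: `Cl[C:8]#[N+:5][N-:7]c1ccccc1.CCOC[C:9]#[CH:6]>>CCOC[c:9]1[c:8](Cl)[n:5][n:7](-c2ccccc2)[cH:6]1`.

As drawn, from left to right, this step is a 1,3-dipolar cycloaddition of a nitrile imine to an alkyne.

A name settles nothing on its own, so go through the atoms one at a time. In `Cl[C:8]#[N+:5][N-:7]c1ccccc1`, C8 carries the chlorine and is drawn triply bonded to N5; N5 bears the positive formal charge, and N7 bears the negative one and also the phenyl ring. In `CCOC[C:9]#[CH:6]`, C9 carries the ethoxymethyl group and is drawn triply bonded to C6, the terminal carbon with its one hydrogen. The phenyl ring and the ethoxymethyl group carry no labels on their atoms.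

Two bonds form: C8-C9 and N7-C6. Neither of them exists in the reactants, and each joins an atom of one partner to an atom of the other. The drawn product is `CCOC[c:9]1[c:8](Cl)[n:5][n:7](-c2ccccc2)[cH:6]1`. Its five-membered ring runs C8, N5, N7, C6, C9 and back to C8, with the chlorine on C8, the phenyl ring on N7, the ethoxymethyl group on C9 and the hydrogen on C6. C8-N5 and C9-C6, drawn triple on the reactant side, now stand inside that ring, and N5-N7 stands there as well.

Any figure needs its terms stated. Energies are given in electronic energy at B3LYP-D3(BJ)/def2-SVP in the gas phase, unless something else is named, and a barrier is counted from the complex of the two partners. Bond orders are Wiberg bond orders in the IAO basis.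

How high is the climb to the transition state? The climb comes out as a barrier in electronic energy above the complex of the two partners at B3LYP-D3(BJ)/def2-SVP in the gas phase that comes to 7.1 kcal/mol. Beside it stands a barrier in electronic energy above the complex of the two partners at ωB97M-V/def2-TZVP//B3LYP-D3(BJ)/def2-SVP in the gas phase that comes to 9.3 kcal/mol.

How far have the bond changes come at that transition state? Judged by how far the bond changes have come at the transition state, 13% on average (under 40% early, over 60% late), the transition state is early; the per cent of the stretch says where it lies on the way, which is another measure.

Where on the way does it lie, then? The transition state lies at 21% of the stretch of the path in which the bonds change.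

And what separates C8 from C9, and N7 from C6, at that point? 21% into the stretch of the path in which the bonds change, the electronic energy at B3LYP-D3(BJ)/def2-SVP in the gas phase stands at 7.1 kcal/mol above the complex of the two partners; C8-C9 is 2.38 Å long (bond order 0.18), N7-C6 is 2.49 Å long (0.15).

The path runs in two stages through a single transition state, with no minimum between them.

On the product side of the transition state, what do C8-C9 and N7-C6 look like? 98% into the stretch of the path in which the bonds change, the electronic energy at B3LYP-D3(BJ)/def2-SVP in the gas phase stands at 79.7 kcal/mol below the complex of the two partners; C8-C9 is 1.46 Å long (bond order 1.21), N7-C6 is 1.43 Å long (1.17).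

One caution: the point at 98% of that stretch is not the path's end: its energy stands 29.4 kcal/mol above the minimum at the product end of the path. The calculation finds a reaction energy of -109.1 kcal/mol in electronic energy between the minima at the two ends of the path at B3LYP-D3(BJ)/def2-SVP in the gas phase.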